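`c1ccc([N-:8][N+:9]#[CH:2])cc1.COC[C:7]#[N:5]`

The ring of atoms in which the bonds change has five members at the transition state, C2, N9, N8, C7 and N5, and the reaction as drawn is `c1ccc([N-:8][N+:9]#[CH:2])cc1.COC[C:7]#[N:5]>>COC[c:7]1[n:8](-c2ccccc2)[n:9][cH:2][n:5]1`. As drawn, from left to right, this step is a 1,3-dipolar cycloaddition of a nitrile imine to a nitrile.

What does the nitrile imine bring? `[CH:2]#[N+:9][N-:8]c1ccccc1` is built on a chain of three atoms. C2 carries one hydrogen and a triple bond to N9, which has a positive formal charge. N9 is singly bonded to N8, which has a negative formal charge and bears a phenyl ring.

What does the nitrile bring? `COC[C:7]#[N:5]` has a triple bond between C7 and N5. N5 is the terminal atom, and C7 bears the methoxymethyl group.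

Which bonds form? There are two: C2-N5 joins one end of the chain to the nitrogen of the nitrile, and N8-C7 joins the other end to its carbon.

What is new in the product? `COC[c:7]1[n:5][cH:2][n:9][n:8]1-c1ccccc1` holds an uncharged five-membered ring, closed by those two bonds. C2-N9 and N5-C7, each drawn triple in its reactant, are ring bonds here. C2 has its hydrogen, C7 the methoxymethyl group and N8 the phenyl ring, while N5 and N9 carry no substituent.

B3LYP-D3(BJ)/def2-SVP, gas phase, for energies, geometries and harmonic frequencies alike; in this class two molecules meet at the saddle point, and both barriers count from the separated molecules. No vibration is ever at rest; what all of them keep at absolute zero is the zero-point energy, and its change enters the barrier. This step's barrier is 3.1 kcal/mol in electronic energy and 3.9 kcal/mol with zero-point energy: a correction of +0.8 kcal/mol. 39 steps counted for the class: a median correction of +0.8 kcal/mol, four in five between +0.5 kcal/mol and +1.3 kcal/mol; this step's correction lies inside that range. An estimate for a further step of the class: its electronic barrier and 0.8 kcal/mol on top, give or take 0.5 kcal/mol; at least four counted steps in five bear that out. Checked on this step itself: 3.9 kcal/mol from the rule, 3.9 kcal/mol from the calculation, a distance of 0.0 kcal/mol, inside the margin.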